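Question: for the insertion `[CH-:2]=[NH2+:8].NOC[CH3:3]>>NOC[CH2:3][CH2:2][NH2:8]`, how high is the barrier, how long are the changing bonds at the transition state, and where on the path does that transition state lie?

The forecaster could see the drawn structures, the bonds that change, the method and the medium. It could see no energy, no distance and no bond order. As drawn, partner A is `[CH-:2]=[NH2+:8]`, which bears C2 and N8, and partner B is `[CH3:3]CON`, which bears H3 and C3. C2 is a divalent carbon next to an amino nitrogen, N8. C3 is the terminal methyl carbon of partner B and is separated from the oxygen by a methylene group. In the product, C2 sits between C3 and H3. Three atoms, C2, C3 and H3, make up the reacting ring: C2-H3 forms, C2-C3 forms and C3-H3 breaks.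

The forecaster reasoned that the lone pair on nitrogen would fill the empty orbital on C2 and would blunt the appetite of that carbon for the electrons of a carbon-hydrogen bond. The forecaster judged that the methyl group would receive no activation from the distant oxygen. It reasoned that the electrophilic phase of the attack should be delayed, so that C3-H3 would have to stretch considerably before the new bonding could compensate. A high barrier for an insertion of this type was therefore expected. The forecaster pictured an elongated C3-H3 beside a C2-C3 contact that would still be long. Weighing the one against the other, the forecaster concluded that the transition state would be central.

Now the calculation, beginning with geometry. C3-H3 starts from a C3-H3 distance of 1.10 Å at the reactant end of the path, and the calculation gives a C3-H3 distance of 1.51 Å at the transition state. On this bond, the forecast of 1.40 Å for C3-H3 was 0.11 Å too short, which counts as a hit. The new carbon-carbon contact is the next item: the calculation gives a C2-C3 distance of 2.38 Å, on the way to a C2-C3 distance of 1.54 Å at the product end of the path. On this contact, the blind forecast of 2.30 Å for C2-C3 at the transition state was 0.08 Å too short, which counts as a hit. The third edge of the ring shows a C2-H3 distance of 1.20 Å.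

The position of the transition state is a question of bond orders; bond orders are Wiberg bond orders in the IAO basis and charges are IAO charges, at B3LYP-D3(BJ)/def2-SVP. By that count, C3-H3 stands at 72% of its change in bond order at the transition state, and C2-H3 stands at 70% of its change in bond order. For the carbon-carbon bond, C2-C3 stands at 51% of its change in bond order. Over the ring, the three forming and breaking bonds have made 64% of their change in bond order on average. On the position, the blind forecast that the transition state would be central does not hold: this is a late transition state.

The cost of reaching this geometry can be split between the two molecules. For the energies, what follows is electronic energy at M06-2X/def2-TZVP on geometries from B3LYP-D3(BJ)/def2-SVP in the gas phase wherever nothing else is named, with each barrier counted from the complex of the two partners. In the split, the electronic distortion energy of partner B at B3LYP-D3(BJ)/def2-SVP in the gas phase, 33.2 kcal/mol, is larger than that of partner A, 4.2 kcal/mol. Against this cost the calculation sets an electronic interaction energy of -20.5 kcal/mol between the two distorted partners at the transition state at B3LYP-D3(BJ)/def2-SVP in the gas phase. The reaction as a whole has a reaction energy of -47.1 kcal/mol in electronic energy between the minima at the two ends of the path at M06-2X/def2-TZVP//B3LYP-D3(BJ)/def2-SVP in the gas phase. For the climb itself the calculation gives a barrier of 35.2 kcal/mol in electronic energy above the complex of the two partners at M06-2X/def2-TZVP//B3LYP-D3(BJ)/def2-SVP in the gas phase. On the barrier, the blind forecast of 30.0 kcal/mol for the barrier in electronic energy above the complex of the two partners at M06-2X/def2-TZVP//B3LYP-D3(BJ)/def2-SVP in the gas phase was 5.2 kcal/mol too low.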